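Look at the two molecules on the board, and start with what is drawn. Here is the ketene `O=[C:3]=[CH:1]Cl`: C3 carries the doubly bonded oxygen, and its neighbour C1 carries a chlorine and a hydrogen. Here is the aldehyde `CCOC[CH:5]=[O:7]`: C5 is the carbonyl carbon, O7 is its oxygen, and C5 also bears the ethoxymethyl group. Which bonds have to change? C1-C5 forms and C3-O7 forms, C1-C3 drops to a single bond, and C5-O7 drops to a single bond. The product is a lactone with a four-membered ring.

So where is the fork? Both paths make the same bonds, and you tell them apart by name. One leads to the cis lactone `CCOC[C@@H:5]1[C@H:1](Cl)[C:3](=O)[O:7]1`, the other to the trans lactone `CCOC[C@@H:5]1[C@@H:1](Cl)[C:3](=O)[O:7]1`. Compare the two drawings and you see that they differ in the arrangement at C1.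

What would you expect from the structures alone? The forecaster pictured the two molecules meeting in a crossed, orthogonal approach. In such an approach the chlorine on C1 would be pushed toward the group on C5. The forecaster reasoned that the other orientation would put the chlorine under the lone pairs of the aldehyde oxygen, and that this would be electrostatically unfavourable. It argued that a weak attraction between the chlorine and the ether oxygen should help the cis arrangement. The forecaster judged that repulsion between the chlorine and the slim ethoxymethyl group would be largely offset by these polar effects. The forecaster expected that the cis lactone path would have the lower barrier.

Now the barriers. Barriers are counted from the separated molecules; unless something else is named they are given in electronic energy, in the gas phase, at ωB97M-V/def2-TZVP//B3LYP-D3(BJ)/def2-SVP. The blind forecast that the cis lactone path would have the lower barrier does not hold: the barrier in electronic energy above the separated molecules at ωB97M-V/def2-TZVP//B3LYP-D3(BJ)/def2-SVP in the gas phase on the trans lactone path, 17.0 kcal/mol, and that on the cis lactone path, 17.7 kcal/mol, are about the same. How far apart are they? The barrier in electronic energy above the separated molecules at ωB97M-V/def2-TZVP//B3LYP-D3(BJ)/def2-SVP in the gas phase of the cis lactone path and that of the trans lactone path lie 0.7 kcal/mol apart, which counts as about the same. And the verdict between the two paths? The trans lactone path and the cis lactone path lie too close to name a winner.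

What do you find when you open up the two transition states? Keep in mind how the quantities are defined: bond orders are Wiberg bond orders in the IAO basis and charges are IAO charges, at B3LYP-D3(BJ)/def2-SVP. Where do the two saddle points stand on the way from reactants to product? The transition state is early in both paths. Now lay one beside the other: the two paths are about the same in the mean share of their change in bond order that the two forming bonds have made, the charge on C1, the charge on C3, the charge on C5, the charge on O7 and the synchronicity, all at the transition state.

Then look past the saddle points to the two lactones you drew at the start. What energy does each path come to once the ring is closed? The reaction energy in electronic energy between the separate, relaxed molecules of the two sides at ωB97M-V/def2-TZVP//B3LYP-D3(BJ)/def2-SVP in the gas phase on the cis lactone path, -38.0 kcal/mol, is higher than that on the trans lactone path, -39.4 kcal/mol.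

One last comparison you can make for yourself: how do the barriers look at the level used for the geometries? The barrier in electronic energy above the separated molecules at B3LYP-D3(BJ)/def2-SVP in the gas phase on the trans lactone path, 12.2 kcal/mol, and that on the cis lactone path, 12.1 kcal/mol, are about the same.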